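How high is the barrier for this nitrone and this alkyne, and how far does the number differ from level to level?

Start with the groups around the reacting atoms in the drawing, `C/[N+:7]([O-:8])=[CH:1]/c1cccc(Cl)c1.C[C:3]#[C:6]C(F)(F)F>>C[N:7]1[O:8][C:3](C)=[C:6](C(F)(F)F)[C@H:1]1c1cccc(Cl)c1`. C1 carries a hydrogen and a phenyl ring with a chlorine in the meta position, and its neighbour N7 carries a methyl group and O8. On the other molecule, C3 carries a methyl group and C6 carries a trifluoromethyl group, and these two carbons share a triple bond.

Now compare the two sides of the drawing. C1-C6 forms, O8-C3 forms, and C1-N7 drops to a single bond. The product has a five-membered ring made of N7, O8, C3, C6 and C1, with a double bond between C3 and C6.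

As drawn, from left to right, this step is a 1,3-dipolar cycloaddition of a nitrone to an alkyne.

At the saddle point, the reacting atoms form a ring of five atoms. That saddle point and the minima on both sides were optimised at B3LYP-D3(BJ)/def2-SVP, and each other level below is a single point on those geometries. Two questions are open. How high is the barrier, and what is the reaction energy? And what does each other level give for these two quantities?

Unless the sentence names something else, read every energy as electronic energy at B3LYP-D3(BJ)/def2-SVP in the gas phase and every barrier as measured from the separated molecules. The calculation arrives at a barrier of 5.6 kcal/mol above the separated molecules, in electronic energy at B3LYP-D3(BJ)/def2-SVP in the gas phase. For the step as a whole it has a -51.0 kcal/mol reaction energy between the separate, relaxed molecules of the two sides, in electronic energy at B3LYP-D3(BJ)/def2-SVP in the gas phase.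

Let us change one thing at a time, and the basis set comes up next. What does B3LYP-D3(BJ)/def2-TZVP give? On the same geometries the answer is a barrier of 11.3 kcal/mol above the separated molecules, in electronic energy at B3LYP-D3(BJ)/def2-TZVP//B3LYP-D3(BJ)/def2-SVP in the gas phase. Its figure for the whole step is a -42.2 kcal/mol reaction energy between the separate, relaxed molecules of the two sides, in electronic energy at B3LYP-D3(BJ)/def2-TZVP//B3LYP-D3(BJ)/def2-SVP in the gas phase. Set against B3LYP-D3(BJ)/def2-SVP, B3LYP-D3(BJ)/def2-TZVP//B3LYP-D3(BJ)/def2-SVP raises the barrier, counted from the separated molecules, by 5.7 kcal/mol; both barriers are in electronic energy in the gas phase.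

Now hold that basis set and change the functional. What about M06-2X/def2-TZVP? Here the saddle point lies at a barrier of 12.2 kcal/mol above the separated molecules, in electronic energy at M06-2X/def2-TZVP//B3LYP-D3(BJ)/def2-SVP in the gas phase. Across the whole step this level has a -49.3 kcal/mol reaction energy between the separate, relaxed molecules of the two sides, in electronic energy at M06-2X/def2-TZVP//B3LYP-D3(BJ)/def2-SVP in the gas phase. Set against B3LYP-D3(BJ)/def2-SVP, M06-2X/def2-TZVP//B3LYP-D3(BJ)/def2-SVP raises the barrier, counted from the separated molecules, by 6.6 kcal/mol; both barriers are in electronic energy in the gas phase.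

One functional remains, PBE0-D3(BJ)/def2-TZVP. On those geometries it yields a barrier of 9.8 kcal/mol above the separated molecules, in electronic energy at PBE0-D3(BJ)/def2-TZVP//B3LYP-D3(BJ)/def2-SVP in the gas phase. For the whole step we get a -51.2 kcal/mol reaction energy between the separate, relaxed molecules of the two sides, in electronic energy at PBE0-D3(BJ)/def2-TZVP//B3LYP-D3(BJ)/def2-SVP in the gas phase. Set against B3LYP-D3(BJ)/def2-SVP, PBE0-D3(BJ)/def2-TZVP//B3LYP-D3(BJ)/def2-SVP raises the barrier, counted from the separated molecules, by 4.2 kcal/mol; both barriers are in electronic energy in the gas phase.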